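`C[C@@H:7]1[C:8](c2ccc(Cl)cc2)=[CH:3][CH2:5][S:2]1(=O)=O`

C7-S2 and C5-S2 have to break in `C[C@@H:7]1[C:8](c2ccc(Cl)cc2)=[CH:3][CH2:5][S:2]1(=O)=O>>C/[CH:7]=[C:8](\c1ccc(Cl)cc1)[CH:3]=[CH2:5].O=[S:2]=O`. The ring in the reactant has five atoms. S2 leaves with its two oxygens. C7-C8 rises to a double bond. C3-C5 rises to a double bond. C8-C3 drops to a single bond. The methyl group stays on C7 and the chlorophenyl group stays on C8. The step drawn here, read from left to right, is a cheletropic loss of sulfur dioxide from a 3-sulfolene to a diene.

Now the questions. How high is the saddle point? Is that height one number or several? Which kind of energy do I quote, and from which zero do I count?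

I fix the ground rules now: the level is ωB97M-V/def2-TZVP//B3LYP-D3(BJ)/def2-SVP in the gas phase and the energies are given in electronic energy, unless something else is named; a barrier is counted from the reactant at its lowest located minimum. I start with the bare electronic energy. The saddle point stands at a 32.7 kcal/mol barrier in electronic energy above the reactant at its lowest located minimum at ωB97M-V/def2-TZVP//B3LYP-D3(BJ)/def2-SVP in the gas phase.

Next I add the zero-point energy. Going from electronic energy to electronic energy with zero-point energy at B3LYP-D3(BJ)/def2-SVP in the gas phase lowers the barrier, counted from the reactant at its lowest located minimum, by 2.2 kcal/mol. The step then carries a 30.5 kcal/mol barrier in electronic energy with zero-point energy above the reactant at its lowest located minimum at ωB97M-V/def2-TZVP//B3LYP-D3(BJ)/def2-SVP in the gas phase.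

Now enthalpy. Going from electronic energy to enthalpy at B3LYP-D3(BJ)/def2-SVP in the gas phase lowers the barrier, counted from the reactant at its lowest located minimum, by 1.8 kcal/mol. I write down a 30.9 kcal/mol barrier in enthalpy above the reactant at its lowest located minimum at ωB97M-V/def2-TZVP//B3LYP-D3(BJ)/def2-SVP in the gas phase.

The free energy of activation is the difference in free energy between the reactant and the saddle point, the quantity that governs the rate of the step. Going from electronic energy to free energy (harmonic, 1 atm) at B3LYP-D3(BJ)/def2-SVP in the gas phase lowers the barrier, counted from the reactant at its lowest located minimum, by 2.8 kcal/mol. I note a 29.9 kcal/mol barrier in free energy (harmonic, 1 atm) above the reactant at its lowest located minimum at ωB97M-V/def2-TZVP//B3LYP-D3(BJ)/def2-SVP in the gas phase.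

The next barrier I write down is a 30.0 kcal/mol barrier in free energy (low modes after Grimme, 1 atm) above the reactant at its lowest located minimum at ωB97M-V/def2-TZVP//B3LYP-D3(BJ)/def2-SVP in the gas phase.

Last comes the standard state. With harmonic modes I have a 29.9 kcal/mol barrier in free energy (harmonic, 1 M) above the reactant at its lowest located minimum at ωB97M-V/def2-TZVP//B3LYP-D3(BJ)/def2-SVP in the gas phase. With the treatment after Grimme I have a 30.0 kcal/mol barrier in free energy (low modes after Grimme, 1 M) above the reactant at its lowest located minimum at ωB97M-V/def2-TZVP//B3LYP-D3(BJ)/def2-SVP in the gas phase.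

Where does the count start? The reactant is a single molecule. The minimum at the reactant end of the path is a zero of its own. Counted from there, the step has a 32.7 kcal/mol barrier in electronic energy above the minimum at the reactant end of the path at ωB97M-V/def2-TZVP//B3LYP-D3(BJ)/def2-SVP in the gas phase.

Where does the step lead? The path ends with a 2.0 kcal/mol reaction energy in electronic energy between the minima at the two ends of the path at B3LYP-D3(BJ)/def2-SVP in the gas phase. I also write down a 14.9 kcal/mol reaction energy in electronic energy between the minima at the two ends of the path at ωB97M-V/def2-TZVP//B3LYP-D3(BJ)/def2-SVP in the gas phase.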